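The forecaster had the structures and the two bonds that change, and no number from any calculation. The step as drawn: `CC1=C(C(=O)Nc2ccc(Cl)cc2)[C@H](c2cc(Br)ccc2[O-:7])NC(=S)N1.[CH3:6][Cl:1]>>CC1=C(C(=O)Nc2ccc(Cl)cc2)[C@H](c2cc(Br)ccc2[O:7][CH3:6])NC(=S)N1.[Cl-:1]`. Read left to right, it is a halide displacement at carbon by an aryloxide. In the substrate O7 carries the negative charge on a benzene ring. That ring bears bromine para to O7 and, ortho to O7, a six-membered ring holding a thiourea unit and an amide side chain. C6 is the methyl carbon of the chloromethane, bonded to Cl1. O7-C6 forms and C6-Cl1 breaks, which gives the methyl aryl ether and chloride. A neural network potential, OrbMol v2, did the calculation.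

The forecaster reasoned that a phenoxide would be far less basic than a bare alkoxide because its charge would spread into the ring. It thought that the para bromine would withdraw a little more density. It reasoned that an acidic hydrogen on the thiourea nitrogen or the amide could hold the oxide in the reactants, and that part of this hold would be lost as charge moved toward the chloride. It expected the exchange to be mildly exothermic or close to thermoneutral. It expected a barrier above that of a simple phenoxide. It reasoned that a weak nucleophile and a mild driving force would give a stretched C6-Cl1 at the transition state. It expected an anionic transition state of this kind to stay open, with O7-C6 well beyond its final length.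

Barriers start at the complex of the two partners and are given as gas-phase electronic energy, where nothing else is named. For this step the calculation finds a barrier of 22.1 kcal/mol. Only one starting conformer was followed. The blind forecast of 21.0 kcal/mol for the barrier proved 1.1 kcal/mol too low, which counts as a hit.

Next comes the saddle point itself, and how far each of the two bonds has changed there. Wiberg bond orders and charges come from GFN2-xTB. Computed, the two bonds stand at O7-C6 with a bond order of 0.47 at the transition state and C6-Cl1 with a bond order of 0.42.

Now for the lengths. On the oxygen side, the calculation places an O7-C6 distance of 1.44 Å at the product end of the path beside an O7-C6 distance of 1.88 Å at the transition state. The forecast of 1.96 Å for O7-C6 proved 0.08 Å too long, which counts as a hit. On the chlorine side, the optimised structures pair a C6-Cl1 distance of 1.80 Å at the reactant end of the path with a C6-Cl1 distance of 2.33 Å at the transition state. The forecast of 2.15 Å for C6-Cl1 proved 0.18 Å too short. The potential stands in for ωB97M-V/def2-TZVPD.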